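Notes to self on what "the barrier" of this cycloaddition means. The step is `C=CC[N+:6](=[CH2:7])[O-:1].C[C:2]([N+](=O)[O-])=[CH2:4]>>C=CC[N:6]1[CH2:7][CH2:4][C@:2](C)([N+](=O)[O-])[O:1]1`. Reading the drawn structures: in `C=CC[N+:6](=[CH2:7])[O-:1]`, N6 carries an allyl group, a formal positive charge and a double bond to the methylene carbon C7, and it is singly bonded to O1, which carries the formal negative charge. In `C[C:2]([N+](=O)[O-])=[CH2:4]`, C2 bears a methyl group and a nitro group and is doubly bonded to the methylene carbon C4. Two bonds form: C7-C4 forms and O1-C2 forms. C7-N6 drops to a single bond, and C4-C2 drops to a single bond. The product `C=CCN1CC[C@](C)([N+](=O)[O-])O1` holds a five-membered ring, with methyl and nitro both on the carbon next to the ring oxygen. At the transition state the reacting atoms form a ring of five atoms, and the approach is exo.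

How high is the saddle point, and how does that number depend on what kind of energy is quoted and at which level? The convention comes before any number: barriers are counted from the separated molecules; unless something else is named they are given in electronic energy, in the gas phase, at ωB97M-V/def2-TZVP//B3LYP-D3(BJ)/def2-SVP. In that convention the calculation finds a 6.9 kcal/mol barrier in electronic energy above the separated molecules at ωB97M-V/def2-TZVP//B3LYP-D3(BJ)/def2-SVP in the gas phase.

Now the kinds of energy, one at a time. With vibrational zero points included, the same saddle point shows an 8.5 kcal/mol barrier in electronic energy with zero-point energy above the separated molecules at ωB97M-V/def2-TZVP//B3LYP-D3(BJ)/def2-SVP in the gas phase. The enthalpy of activation is the enthalpy of the transition state minus that of the starting molecules, meaning the electronic energy difference with zero-point and thermal corrections added. Here it comes out as a 7.8 kcal/mol barrier in enthalpy above the separated molecules at ωB97M-V/def2-TZVP//B3LYP-D3(BJ)/def2-SVP in the gas phase. What does the free energy do? As computed, going from electronic energy to free energy (harmonic, 1 atm) at B3LYP-D3(BJ)/def2-SVP in the gas phase raises the barrier, counted from the separated molecules, by 15.0 kcal/mol. The resulting number is a 21.8 kcal/mol barrier in free energy (harmonic, 1 atm) above the separated molecules at ωB97M-V/def2-TZVP//B3LYP-D3(BJ)/def2-SVP in the gas phase. Changing the standard state gives a 19.9 kcal/mol barrier in free energy (harmonic, 1 M) above the separated molecules at ωB97M-V/def2-TZVP//B3LYP-D3(BJ)/def2-SVP in the gas phase. With the other treatment of low modes and that same standard state, there is a 20.2 kcal/mol barrier in free energy (low modes after Grimme, 1 M) above the separated molecules at ωB97M-V/def2-TZVP//B3LYP-D3(BJ)/def2-SVP in the gas phase.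

Next the level of theory, with the geometries kept as they are. Side by side, on the geometries optimised at B3LYP-D3(BJ)/def2-SVP, the saddle point's and those of the minima on both sides, the barrier in electronic energy above the separated molecules in the gas phase comes to 0.4 kcal/mol at B3LYP-D3(BJ)/def2-SVP, 0.1 kcal/mol at B3LYP-D3(BJ)/6-31G(d), 4.7 kcal/mol at M06-2X/6-311+G(d,p), 7.4 kcal/mol at M06-2X/def2-TZVP and 6.9 kcal/mol at ωB97M-V/def2-TZVP. As for the shifts against the geometry's own level, going from B3LYP-D3(BJ)/def2-SVP to B3LYP-D3(BJ)/6-31G(d)//B3LYP-D3(BJ)/def2-SVP, in electronic energy in the gas phase, moves the barrier, counted from the separated molecules, by 0.3 kcal/mol, which counts as about the same. Then going from B3LYP-D3(BJ)/def2-SVP to M06-2X/6-311+G(d,p)//B3LYP-D3(BJ)/def2-SVP, in electronic energy in the gas phase, raises the barrier, counted from the separated molecules, by 4.3 kcal/mol. Also, going from B3LYP-D3(BJ)/def2-SVP to M06-2X/def2-TZVP//B3LYP-D3(BJ)/def2-SVP, in electronic energy in the gas phase, raises the barrier, counted from the separated molecules, by 7.0 kcal/mol.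

The value I want to carry forward for this step is a 22.1 kcal/mol barrier in free energy (low modes after Grimme, 1 atm) above the separated molecules at ωB97M-V/def2-TZVP//B3LYP-D3(BJ)/def2-SVP in the gas phase.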